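The reactant is `NC(=O)[CH:3](O)[C-:2]=[NH2+:4]`. C3 carries a hydroxyl group, a primary amide group and the hydrogen H3. Its neighbour C2 is drawn with a negative formal charge and a double bond to N4, which bears two hydrogens and a positive formal charge. C2 has no hydrogen of its own.

The product is `NC(=O)/[C:3](O)=[CH:2]/[NH2:4]`. The former H3 now sits on C2, N4 is a plain amino group, and the formal charges are gone. The hydroxyl and amide groups remain on C3.

Which bonds must change? C2-H3 forms and C3-H3 breaks. N4-C2 drops to a single bond, and C3-C2 rises to a double bond. H3 moves between two carbons that are themselves bonded, so the reacting atoms H3, C2 and C3 make a ring of three at the transition state.

Several things are open. How high is the climb? Where on the path does the transition state lie? Does the path show one stage or several? At what points do the two bonds to H3 reach the middle of their change?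

Two conventions come in ahead of the numbers. For the bonds, by bond order is meant the Wiberg bond order in the IAO basis, by charge the IAO charge. For the energies, barriers are counted from the minimum at the reactant end of the path; unless something else is named they are given in electronic energy, in the gas phase, at B3LYP-D3(BJ)/def2-SVP.

Where does H3 stand near the reactant end of the path? The distances from H3 to its two carbons are the thing to look at, and the calculation gives that at 7% of the stretch of the path in which the bonds change the electronic energy at B3LYP-D3(BJ)/def2-SVP in the gas phase is 9.0 kcal/mol above the minimum at the reactant end of the path, with C2-H3 at 1.81 Å (bond order 0.06), C3-H3 at 1.13 Å (0.82).

Next to look at is the top of the path, where H3 lies between C3 and C2. According to the calculation, at 50% of that stretch the energy is 22.5 kcal/mol, with C2-H3 at 1.35 Å (bond order 0.41), C3-H3 at 1.32 Å (0.45).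

Where is the transition state? The calculation finds that the transition state lies at 50% of the stretch of the path in which the bonds change, and judged by how far the bond changes have come, the transition state is central.

How high is the barrier? The calculation gives a barrier of 22.5 kcal/mol in electronic energy above the minimum at the reactant end of the path at B3LYP-D3(BJ)/def2-SVP in the gas phase. With the energy taken again on the same geometries, it gives a barrier of 24.1 kcal/mol in electronic energy above the minimum at the reactant end of the path at ωB97M-V/def2-TZVP//B3LYP-D3(BJ)/def2-SVP in the gas phase.

How is the path shaped? In the calculation, the path runs in one stage.

How do the two bonds to H3 proceed? For the bond that is made, the calculation gives that C2-H3 reaches half of its change at 55% of the stretch of the path in which the bonds change. For the bond that is given up, C3-H3 reaches half of its change at 51% of that stretch.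

What remains is the product end, where the same two distances and the energy are again the things to look at. There the calculation gives that at 90% of the stretch of the path in which the bonds change the electronic energy at B3LYP-D3(BJ)/def2-SVP in the gas phase is -2.3 kcal/mol above the minimum at the reactant end of the path, with C2-H3 at 1.14 Å (bond order 0.83), C3-H3 at 1.71 Å (0.07).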